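Start with what sits on the reacting atoms. The first partner, `CC(=O)[N-:8][N+:2](C)=[CH2:9]`, carries a negative formal charge on N8 and a positive one on N2. N8 bears an acetyl group, N2 bears a methyl group, and C9 is an unsubstituted methylene end, drawn with a double bond to N2. The second partner, `O=C[CH:7]=[CH2:3]`, is an alkene with an aldehyde group on C7, while C3 is its free methylene end.

The product, `CC(=O)[N:8]1[N:2](C)[CH2:9][C@H:7](C=O)[CH2:3]1`, is a five-membered ring holding two neighbouring nitrogen atoms. To get there, two new bonds are needed. C9-C7 forms, joining the methylene end of the first partner to the carbon that carries the aldehyde group. N8-C3 forms, joining the acylated nitrogen to the free end of the alkene. As drawn, C9-N2 drops to a single bond, and C7-C3 drops to a single bond as well. The transition state located for this pairing is the endo one, with the aldehyde partner s-cis.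

That leaves the questions a chemist wants settled. Where on the path does the transition state lie? How high is it? Do the two new bonds close together, or one after the other?

Two conventions come ahead of any numbers. For the energetics, energies are given in electronic energy at B3LYP-D3(BJ)/def2-SVP in the gas phase, unless something else is named, and a barrier is counted from the complex of the two partners. For the bonding, the bond orders are of Wiberg's kind, in the IAO basis.

Now walk the path from the reactant end, watching the two gaps that have to close, carbon to carbon and nitrogen to carbon. In the calculation, 2% into the stretch of the path in which the bonds change, the electronic energy at B3LYP-D3(BJ)/def2-SVP in the gas phase stands at 0.6 kcal/mol above the complex of the two partners; C9-C7 is 2.83 Å long (bond order 0.07), N8-C3 is 2.40 Å long (0.16).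

The next thing to ask is where the top of the hill is. On this path, the transition state lies at 34% of the stretch of the path in which the bonds change. The height of the hill comes out as a barrier of 2.1 kcal/mol in electronic energy above the complex of the two partners at B3LYP-D3(BJ)/def2-SVP in the gas phase. A second energy evaluation on the same geometries yields a barrier of 4.0 kcal/mol in electronic energy above the complex of the two partners at ωB97M-V/def2-TZVP//B3LYP-D3(BJ)/def2-SVP in the gas phase.

Beyond the top, the same two contacts are the thing to watch, along with the energy relative to the starting complex. Computed there, 49% into the stretch of the path in which the bonds change, the electronic energy at B3LYP-D3(BJ)/def2-SVP in the gas phase stands at 0.2 kcal/mol above the complex of the two partners; C9-C7 is 2.37 Å long (bond order 0.33), N8-C3 is 1.87 Å long (0.59).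

What remains is the question of sequence for the two ring-closing bonds. Is there an intermediate between them? By the computed profile, the path runs in one stage. As for the order within it, along the path C9-C7 lags behind N8-C3.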